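What could the forecaster see, and what not? It had the two drawn structures, the list of bonds that change, the method and the medium. It had no number from the calculation.

What do the structures show? The reactant is `C[C:2](=[C:4]=O)[C:1](N)(O)[CH2:5]C` and the product is `C/[C:2]([C:4](=O)[CH2:5]C)=[C:1](/N)O`. In the reactant C1 carries an amino group, a hydroxyl group and the ethyl group whose methylene carbon is C5. C1 is bonded to C2, which bears a methyl group and is double-bonded to C4, and C4 is double-bonded to oxygen as well. Between the two drawings C5-C1 breaks and C5-C4 forms. C4-C2 drops to a single bond, and C1-C2 rises to a double bond. The reacting atoms C1, C2, C4 and C5 make a ring of four atoms at the transition state.

How did the forecaster reason toward a barrier? The forecaster reasoned that the amino and hydroxyl groups would steady positive charge growing on C1 as the ethyl group leaves. It pictured C5 moving with partial carbanion character toward C4, which it thought to be the natural acceptor. The forecaster argued that a shift through a tight ring of four atoms should have poor orbital overlap and should therefore be costly in spite of these helpful electronics. Its guessed barrier was meant to weigh the two against each other.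

What did it expect of the geometry? The forecaster pictured C5 bridging C1 and C4 with both partial bonds stretched. The forecaster judged the help at the donor carbon and the pull of the acceptor carbon to be comparable, so it expected the two bonds to be about equally developed. It expected the breaking bond to be the shorter of the two, and it expected a central transition state.

What does the saddle point look like? The calculation gives lengths of 2.24 Å for C5-C1 and 2.05 Å for C5-C4 at the transition state. The guess that the breaking bond would be the shorter does not hold. A word on terms comes next: by bond order is meant the Wiberg bond order in the IAO basis, by charge the IAO charge, at B3LYP-D3(BJ)/def2-SVP on the data set's geometries. The calculation gives C5-C1 with a bond order of 0.32 at the transition state and C5-C4 with a bond order of 0.42. On each bond's share of its change: C5-C1 stands at 67% of its change in bond order, and C5-C4 stands at 43% of its change in bond order. By this measure the breaking bond is further along than the forming bond, whereas the forecaster expected them to be about equally developed. For the pair, the two forming and breaking bonds have made 55% of their change in bond order on average. The two bonds of the carbon chain appear as C4-C2 with a bond order of 1.52 and C1-C2 with a bond order of 1.02.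

Where does the charge sit? The calculation puts a charge of -0.39 e on C5, beside a charge of 0.36 e on C4 and a charge of 0.43 e on C1.

How high is the climb? A convention is needed for that: unless something else is named, an energy here is an electronic energy at B3LYP-D3/TZVP in the gas phase, and a barrier is counted from the reactant as the data set optimised it on its own. The saddle point and the energies, at B3LYP-D3/TZVP, come from the RGD1 data set, which assigned the saddle point to this reaction with a trained classifier and reports no path followed from it at a DFT level; ours, on the data set's geometries, are the bond orders and charges, at B3LYP-D3(BJ)/def2-SVP. The data set lists this step in the opposite direction: the side told here as the reactant is the one that it lists as the product, and the barrier told here is counted from the data set's own energies of the saddle point and of that side. The calculation gives a barrier of 57.2 kcal/mol in electronic energy at B3LYP-D3/TZVP in the gas phase (above the reactant as the data set optimised it on its own). For the two sides it gives a -29.0 kcal/mol reaction energy in electronic energy at B3LYP-D3/TZVP in the gas phase (between the molecules of the two sides, each as the data set optimised it on its own). The way back has an 86.2 kcal/mol reverse barrier in electronic energy at B3LYP-D3/TZVP in the gas phase (above the product as the data set optimised it on its own).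

What became of each item? On the barrier: the blind forecast of 30.0 kcal/mol for the barrier in electronic energy at B3LYP-D3/TZVP in the gas phase (above the reactant as the data set optimised it on its own) lies 27.2 kcal/mol under the calculated value. On the breaking bond: the blind forecast of 2.10 Å for C5-C1 at the transition state is 0.14 Å shorter than the calculated value and counts as a hit. On the forming bond: the forecast of 2.20 Å for C5-C4 is 0.15 Å longer than the calculated value and counts as a hit. On the position of the transition state: the blind forecast that the transition state would be central holds: the transition state is central.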